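The bonds to be made and broken can be read off the atom labels in `CC[C:1]1=[CH:7][CH2:5][C:2](=O)[O:8][C@@H:4]1c1ccccc1>>CC/[C:1]([CH:7]=[CH2:5])=[CH:4]/c1ccccc1.O=[C:2]=[O:8]`. The step drawn here, read from left to right, is a retro-hetero-Diels-Alder loss of carbon dioxide from a 3,6-dihydro-2-pyranone to a diene.

What does the starting ring contain? The reactant `CC[C:1]1=[CH:7][CH2:5][C:2](=O)[O:8][C@@H:4]1c1ccccc1` has a six-membered ring, and a walk around it passes through C1, C7, C5, C2, O8 and C4 and returns to C1. C1 and C7 share the one carbon-carbon double bond of the ring. C5 is a methylene carbon standing between C7 and C2. C2 is the carbonyl carbon of a ring ester: it holds one oxygen outside the ring by a double bond and O8 inside the ring by a single bond. O8 links C2 to C4, and C4 is bonded to C1.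

Which bonds break? There are two. C5-C2 joins the methylene carbon to the carbonyl carbon. C4-O8 joins the ring oxygen to the carbon that bears the phenyl group. Both are single bonds of the ring, and O8-C2 is the ring bond lying between them.

What happens to the remaining ring bonds? No two atoms that stand apart in the reactant end up bonded to each other; the other changes are changes of bond order. C5-C7 rises to a double bond. C1-C4 rises to a double bond. C7-C1 drops to a single bond. O8-C2 rises to a double bond.

Where do the atoms end up? C5, C7, C1 and C4 form the chain of the diene `C=C/C(=C\c1ccccc1)CC`. C2, O8 and the carbonyl oxygen leave as `O=C=O`.

What do the reacting atoms carry? C1 bears an ethyl group, and that group stays on C1 in the diene. C4 bears a phenyl group and one hydrogen, and it is the stereocentre of the reactant. In the diene C4 is an alkene carbon that still holds the phenyl group, and the stereocentre is gone. C7 bears one hydrogen. C5 bears two hydrogens and becomes the methylene end of the diene. C2 bears no hydrogen.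

A bond's progress is the share made of its change in Wiberg bond order from end to end of the path; the energies, electronic, in the gas phase, at B3LYP-D3(BJ)/def2-SVP, count from the minimum at the reactant end of the path. The step has a barrier of 38.6 kcal/mol and a reaction energy of -0.4 kcal/mol. At the saddle point C5-C2 measures 1.77 Å (bond order 0.61) and C4-O8 measures 2.28 Å (bond order 0.22).

There the two breaking bonds have come 56% of their way on the mean; in its class, 409 steps computed alike, the median is 53% and eight of ten lie between 50% and 56%: this step lies at the upper edge of that span, within a point of its end. Up to a reaction energy of -0.4 kcal/mol, their median, these steps make up the half with the lower reaction energies, with saddle points at a median of 53%; the other half at 54%: within a point of each other: in this class the two halves do not part; this step is of the half with the lower reaction energies. Three classes computed alike, in the order of their median reaction energies, each with that median and with the median of how far the bonds have come at its saddle points: a 1,3-dipolar cycloaddition of a diazo compound to an alkyne, 233 steps: -44.0 kcal/mol, 27%; a cycloreversion of a primary ozonide to a carbonyl oxide and a carbonyl compound, 32 steps: -10.1 kcal/mol, 54%; this step's class, 409 steps: -0.4 kcal/mol, 53%.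

Of every 100 steps of this step's class 0 have the bond in C5-C2's place further along at the saddle point, 100 the one in C4-O8's place, and in 0 the two are level or no call can be made; in this step C4-O8 is the further along. On a next step of this step's class allow for 3 points to either side of the class's median: eight of ten or more of its steps lie within that. B3LYP-D3(BJ)/def2-SVP puts this step's barrier too low: on the same geometries ωB97M-V/def2-TZVP gives 46.7 kcal/mol.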